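Draw it out before anything else: `C/[CH:5]=[CH:8]\[CH2:9][O:7]/[CH:2]=[CH:4]/c1ccc([N+](=O)[O-])cc1>>C[C@H:5]([CH:8]=[CH2:9])[C@H:4](c1ccc([N+](=O)[O-])cc1)[CH:2]=[O:7]`. On the left, C4 carries the nitrophenyl ring and C5 carries the methyl group. O7 links two carbon chains: on one side C2, double-bonded to C4, and on the other C9, a methylene joined to C8, which is double-bonded to C5. On the right, C4 holds the nitrophenyl ring and the aldehyde carbon C2, while C5 holds the methyl group and the vinyl group made of C8 and C9. C4 and C5 are now joined to each other, and both are stereocentres as drawn.

The step drawn here, read from left to right, is a Claisen-type [3,3]-sigmatropic rearrangement of an allyl vinyl or allyl aryl ether, sulfide or amine.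

Reading across the arrow, C4-C5 forms and O7-C9 breaks. C2-O7 rises to a double bond, and so does C9-C8. C4-C2 drops to a single bond, and so does C8-C5.

The saddle point and the minima on both sides were optimised at B3LYP-D3(BJ)/def2-SVP, in the gas phase. At that saddle point the reacting atoms form a ring of six atoms, in a boat shape. The four other levels are single points on those same geometries. Anyone planning around this step has two plain questions. How high is the barrier, and how far does that number differ from level to level? And what is the reaction energy at each level?

Unless something else is named, barriers are counted from the reactant at its lowest located minimum and given in electronic energy, in the gas phase, at B3LYP-D3(BJ)/def2-SVP.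

Start with the shifts, and with the two other levels built on the functional family of the geometry's own level. For the first of these, in electronic energy in the gas phase, the change from B3LYP-D3(BJ)/def2-SVP to B3LYP-D3(BJ)/6-31G(d)//B3LYP-D3(BJ)/def2-SVP lowers the barrier, counted from the reactant at its lowest located minimum, by 1.2 kcal/mol. For the second, in electronic energy in the gas phase, the change from B3LYP-D3(BJ)/def2-SVP to B3LYP/6-31G(d)//B3LYP-D3(BJ)/def2-SVP raises the barrier, counted from the reactant at its lowest located minimum, by 2.4 kcal/mol.

Then come two levels built on other functionals, sharing one basis set. With the first of that pair, in electronic energy in the gas phase, the change from B3LYP-D3(BJ)/def2-SVP to M06-2X/6-311+G(d,p)//B3LYP-D3(BJ)/def2-SVP raises the barrier, counted from the reactant at its lowest located minimum, by 6.7 kcal/mol. With the second, in electronic energy in the gas phase, the change from B3LYP-D3(BJ)/def2-SVP to ωB97X-D/6-311+G(d,p)//B3LYP-D3(BJ)/def2-SVP raises the barrier, counted from the reactant at its lowest located minimum, by 4.8 kcal/mol.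

Now the barriers themselves, in the same order. The level of the geometry has a 29.8 kcal/mol barrier at B3LYP-D3(BJ)/def2-SVP in the gas phase, in electronic energy, above the reactant at its lowest located minimum. Next in line stands a 28.6 kcal/mol barrier at B3LYP-D3(BJ)/6-31G(d)//B3LYP-D3(BJ)/def2-SVP in the gas phase, in electronic energy, above the reactant at its lowest located minimum. After it the calculation has a 32.2 kcal/mol barrier at B3LYP/6-31G(d)//B3LYP-D3(BJ)/def2-SVP in the gas phase, in electronic energy, above the reactant at its lowest located minimum. The third of the single points shows a 36.5 kcal/mol barrier at M06-2X/6-311+G(d,p)//B3LYP-D3(BJ)/def2-SVP in the gas phase, in electronic energy, above the reactant at its lowest located minimum. The last of them shows a 34.6 kcal/mol barrier at ωB97X-D/6-311+G(d,p)//B3LYP-D3(BJ)/def2-SVP in the gas phase, in electronic energy, above the reactant at its lowest located minimum.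

That leaves the second question, the energy between the two ends of the step. The geometry's own level has a reaction energy of -9.5 kcal/mol at B3LYP-D3(BJ)/def2-SVP in the gas phase, in electronic energy, between the reactant and the product, each at its lowest located minimum. Next stands a reaction energy of -9.9 kcal/mol at B3LYP-D3(BJ)/6-31G(d)//B3LYP-D3(BJ)/def2-SVP in the gas phase, in electronic energy, between the reactant and the product, each at its lowest located minimum. After it comes a reaction energy of -6.4 kcal/mol at B3LYP/6-31G(d)//B3LYP-D3(BJ)/def2-SVP in the gas phase, in electronic energy, between the reactant and the product, each at its lowest located minimum. The pair on the shared basis set shows, for its first member, a reaction energy of -12.2 kcal/mol at M06-2X/6-311+G(d,p)//B3LYP-D3(BJ)/def2-SVP in the gas phase, in electronic energy, between the reactant and the product, each at its lowest located minimum. Its second member shows a reaction energy of -14.3 kcal/mol at ωB97X-D/6-311+G(d,p)//B3LYP-D3(BJ)/def2-SVP in the gas phase, in electronic energy, between the reactant and the product, each at its lowest located minimum.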